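Start with the ring in which the bonds change: `O=[S@:5]1[CH2:4][CH:2]=[CH:7][C@H:6](C(F)(F)F)[O:3]1>>O=[S:5]=[O:3].FC(F)(F)/[CH:6]=[CH:7]/[CH:2]=[CH2:4]`. Going round it in the sultine `O=[S@:5]1[CH2:4][CH:2]=[CH:7][C@H:6](C(F)(F)F)[O:3]1`, the atoms are S5, C4, C2, C7, C6 and O3, and O3 closes back onto S5: a six-membered ring of four carbons, one sulfur and one oxygen. On the right of the arrow stand two separate molecules, sulfur dioxide `O=S=O` and the diene `C=C/C=C/C(F)(F)F`. The step drawn here, read from left to right, is a retro-hetero-Diels-Alder loss of sulfur dioxide from a sultine to a diene.

Now the account, atom by atom. Two bonds of the ring break, C4-S5 and C6-O3. These are the two bonds that tie the sulfur unit to the carbon chain. S5 and O3 stay bonded to each other, and they leave as sulfur dioxide along with the unlabelled oxygen, which is double-bonded to S5 in the sultine and stays there. O3-S5 rises to a double bond, so the drawn sulfur dioxide has two sulfur-oxygen double bonds.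

The four carbons stay joined in a row: C4, C2, C7, C6. Inside that row the double bonds change places. C2-C7 is the one carbon-carbon double bond of the sultine, and it drops to a single bond. C4-C2 rises to a double bond, and C7-C6 rises to a double bond. The row of four carbons thus comes out as the diene.

What sits on these atoms, as drawn: C4 is a methylene end, with two hydrogens besides its bonds to C2 and S5, and it ends as the terminal methylene of the diene. C2 and C7 carry one hydrogen each. C6 carries one hydrogen and the trifluoromethyl group, and that group stays on C6, at the other end of the diene. S5 and C6 are both drawn as stereocentres in the sultine. In the products S5 sits in sulfur dioxide, C6 is an alkene carbon, and the diene is drawn trans across C7-C6. At the saddle point the reacting atoms form a ring of six atoms, and the shape there is exo.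

Counted from the minimum at the reactant end of the path, the energies are electronic, at B3LYP-D3(BJ)/def2-SVP in the gas phase; how far a bond has come is measured by the share made of its change in Wiberg bond order from end to end of the path. 22.6 kcal/mol up to the saddle point, +8.6 kcal/mol from end to end of the path. The saddle point has C4-S5 at 2.33 Å (bond order 0.40) and C6-O3 at 1.93 Å (bond order 0.42). 55%: so far, on the mean, the two breaking bonds have come at the saddle point; over 276 steps of the class, computed alike, the median is 55%, and the middle eight tenths run from 53% to 57%: this step lies inside that span. Cut in two at their median reaction energy, +7.3 kcal/mol, these steps part so: the less uphill half has its saddle points at a median of 54%, the other half at 56%: in this class the bonds have come less far at the saddle points of the less uphill steps; this step is of the more uphill half. Three classes computed alike, in the order of their median reaction energies, each with that median and with the median of how far the bonds have come at its saddle points: 37 steps of the kind a 1,3-dipolar cycloaddition of a nitrile ylide to a nitrile: -58.2 kcal/mol, 23%; 227 steps of the kind a 1,3-dipolar cycloaddition of an azimine to an alkene: -29.2 kcal/mol, 38%; this step's own class, 276 steps: +7.3 kcal/mol, 55%. Within 2 points of the median of this step's class: there lie eight of ten or more of its steps, and so much a next step of the class has to allow for; less far the less uphill that next step is.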